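In `[O:9]=[CH:10][NH2:1].C=[CH:7][CH:5](C)[OH:3]>>C[CH:5]=[O:3].C=[CH:7][CH:10]([OH:9])[NH2:1]`, the bonds to be made are C10-C7 and O9-H3, and the bonds to be broken are C7-C5 and H3-O3. Sorted by what happens to the bonds, this step stands with steps that start from two molecules, from a public data set, recomputed alike, in which likewise a carbon-carbon bond forms, a hydrogen-oxygen bond forms, a carbon-carbon bond breaks, a hydrogen-oxygen bond breaks, a carbon-oxygen single bond becomes a double bond and a carbon-oxygen double bond becomes a single bond. Of a structure only the changing bonds, and which of them have an atom in common, decide on membership; 10 non-hydrogen atoms is the largest member's size.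

What are the two molecules? One is formamide: C10 bears a hydrogen, the amino group on N1 and the double bond to O9. The other is an alcohol: C5 bears a methyl group, a hydrogen, the hydroxyl group made of O3 and H3, and a vinyl group, attached through C7, whose other end is a methylene.

What is left of the alcohol at C5? C5-O3 rises to a double bond, and the fragment around it is acetaldehyde.

What is new on the formamide side? C10-O9 drops to a single bond. C10 now bears the vinyl group through C7 as well as the amino group on N1, and O9 now bears the former H3 as a hydroxyl group.

Which atoms make up the ring at the saddle point? Six of the named atoms, C10, C7, C5, O3, H3 and O9, form a ring there, and N1 lies outside it.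

Geometries from B3LYP-D3(BJ)/def2-SVP; on them electronic energies in the gas phase, barriers from the separated molecules. 60.5 kcal/mol at B3LYP/def2-SVP, 55.0 kcal/mol at B3LYP-D3(BJ)/def2-SVP: this step's barrier moves by -5.5 kcal/mol between the two. For that change the class's median is -6.4 kcal/mol over 119 steps computed alike; eight of ten lie between -8.1 kcal/mol and -5.0 kcal/mol; this step lies inside that span. Take the barrier at B3LYP/def2-SVP of a next step computed alike and add the median of its class; the barrier at B3LYP-D3(BJ)/def2-SVP should lie within 1.7 kcal/mol of that: it held in eight of ten or more of these steps. With nothing added this step's barriers at B3LYP/def2-SVP and at B3LYP-D3(BJ)/def2-SVP lie 5.5 kcal/mol apart; once the median is added the distance is 0.9 kcal/mol (the sum: 54.1 kcal/mol): within the allowance. The 119 steps counted include this step.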